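`C/[CH:9]=[CH:5]\CC#N.Clc1ccc([C:2](=[O:4])[O:6][OH:1])cc1>>C[C@H:9]1[C@@H:5](CC#N)[O:1]1.Clc1ccc([C:2]([OH:4])=[O:6])cc1`

`C/[CH:9]=[CH:5]\Cl.Clc1ccc([C:2](=[O:4])[O:6][OH:1])cc1>>C[C@@H:9]1[C@H:5](Cl)[O:1]1.Clc1ccc([C:2]([OH:4])=[O:6])cc1`

One class holds both reactions shown: taken from left to right as drawn, either one is an epoxidation of an alkene by a peracid (the Prilezhaev reaction).

What stays the same in both reactions, the cyanomethyl member and the chloro member, is the oxidant. The left-hand side of each carries the same peracid: a benzene ring with a chlorine on it and, opposite that chlorine, the carbon C2 with its carbonyl oxygen O4 and the chain O6-O1-H1. The right-hand side of each carries the same carboxylic acid, with the former H1 now on O4. The other partner on the left is an alkene, with its double bond between C9 and C5 and a methyl group on C9. On the right it has become an epoxide, a three-membered ring of two carbons and one oxygen.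

The right-hand side has three bonds that the left-hand side lacks: C9-O1, C5-O1 and H1-O4. Two bonds are gone: O1-H1 and O1-O6. C9-C5 drops to a single bond, O6-C2 rises to a double bond, and C2-O4 drops to a single bond.

The one group that is changed stands on C5, an atom whose bonds change. On the left C5 is a carbon of the double bond; on the right it is a ring carbon bonded to O1. In the chloro member a chlorine atom is bonded straight to C5. In the cyanomethyl member a methylene carbon is bonded to C5, and the cyano group is attached to that methylene.

Structures are not part of the comparison: reactants and products are the gas-phase ones in both media; one definition serves both members: right-hand side less left-hand side, taken between the separate, relaxed molecules of the two sides; the level B3LYP-D3(BJ)/def2-SVP and electronic energy are common to the four reaction energies; two reaction energies within 1.0 kcal/mol of each other are too close to call; otherwise the more negative one is named as the lower.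

The cyanomethyl member's reaction energy in the gas phase amounts to -51.1 kcal/mol, the chloro member's to -49.9 kcal/mol; the difference comes to 1.2 kcal/mol, and the lower value belongs to the cyanomethyl member.

In a conductor-like polarizable continuum model of acetonitrile the reaction energy of the cyanomethyl member is -53.5 kcal/mol and that of the chloro member -52.7 kcal/mol: too close to call, the difference being 0.8 kcal/mol.

Run the chloro member's reaction forwards and the cyanomethyl member's backwards, on paper: the energy of that exchange is the chloro member's reaction energy less the cyanomethyl member's.

The shifts from the gas phase to the conductor-like model of acetonitrile are -2.4 kcal/mol (the cyanomethyl member) and -2.8 kcal/mol (the chloro member); that takes the difference from +1.2 kcal/mol to +0.8 kcal/mol: a change of 0.4 kcal/mol.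

In this class, where 570 pairs of 412 reactions are counted, 0.3 kcal/mol is the median size of a difference's change, 2.7 kcal/mol that of a reaction energy's shift; in eight pairs out of ten the change is 0.8 kcal/mol or less; 314 pairs can be ranked in the gas phase, and in the conductor-like model of acetonitrile the ranking is unchanged in 288, reversed in none and lost, as too close, in 26; this pair is part of that count.

Given a further pair from this class, carry the difference in the gas phase over unchanged; eight times out of ten the difference in the conductor-like model of acetonitrile lies within 0.8 kcal/mol of that; the lower member stays the lower in 288 of 314 pairs that can be ranked; single reaction energies are shifted at least twice as much, 2.7 kcal/mol against 0.3 kcal/mol in the median; the 0.8 kcal/mol reflects how the differences scatter, not how accurate the continuum model is.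

In this pair the difference changes by 0.4 kcal/mol, within the rule's 0.8 kcal/mol; and a ranking is possible in the gas phase (the cyanomethyl member lower) but not in the conductor-like model of acetonitrile.

How often such an estimate holds was counted on some computed cases of the class; for further cases it may hold less often.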